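Begin with the ring in which the bonds change: at the saddle point of `C[Si](C)(C)[c:1]1[cH:6][cH:4]o[cH:7]1.FC[CH:3]=[O:8]>>C[Si](C)(C)[C:1]1=[CH:6][C@@H:4]2O[C@H:7]1[O:8][C@@H:3]2CF`, the reacting atoms C4, C6, C1, C7, O8 and C3 form a ring of six atoms, and the shape is endo. What can you read off the drawing? C4 and C7 are the two ring carbons beside the furan oxygen, and C1, next to C7, carries the trimethylsilyl group. C3 is the aldehyde carbon, it carries the fluoromethyl group, and O8 is its oxygen. Which bonds are new? C4-C3 forms, and C7-O8 forms. Inside the furan ring, C6-C1 rises to a double bond, while C4-C6 and C1-C7 each drops to a single bond. C3-O8 drops to a single bond as well. The furan oxygen now bridges C4 and C7.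

The step drawn here, read from left to right, is a hetero-Diels-Alder reaction of a diene with a heterodienophile.

The saddle point and the minima on both sides were optimised at B3LYP-D3(BJ)/def2-SVP in the gas phase, and each other level you meet here is a single point on those geometries. So what is open? How far does the barrier differ from level to level? And what about the reaction energy? For what comes now, unless the sentence names something else, read every energy as electronic energy at B3LYP-D3(BJ)/def2-SVP in the gas phase and every barrier as measured from the separated molecules.

Take the levels by name, one after another, starting from the name that the geometry's level carries. In electronic energy in the gas phase, the change from B3LYP-D3(BJ)/def2-SVP to B3LYP/6-31G(d)//B3LYP-D3(BJ)/def2-SVP raises the barrier, counted from the separated molecules, by 6.1 kcal/mol. And the dispersion term at the geometry's own level? At B3LYP-D3(BJ)/def2-SVP, in electronic energy, the D3(BJ) dispersion term lowers the barrier, counted from the separated molecules, by 7.6 kcal/mol. Now you turn to a new name. In electronic energy in the gas phase, the change from B3LYP-D3(BJ)/def2-SVP to PBE0-D3(BJ)/def2-TZVP//B3LYP-D3(BJ)/def2-SVP moves the barrier, counted from the separated molecules, by 0.2 kcal/mol: the two values count as about the same. The last name comes with two basis sets, so you take them in turn. In electronic energy in the gas phase, the change from B3LYP-D3(BJ)/def2-SVP to ωB97X-D/6-311+G(d,p)//B3LYP-D3(BJ)/def2-SVP raises the barrier, counted from the separated molecules, by 3.6 kcal/mol. In electronic energy in the gas phase, the change from B3LYP-D3(BJ)/def2-SVP to ωB97X-D/def2-TZVP//B3LYP-D3(BJ)/def2-SVP raises the barrier, counted from the separated molecules, by 5.4 kcal/mol.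

What, then, are the barriers themselves? The starting point is a barrier that comes to 17.2 kcal/mol in electronic energy above the separated molecules at B3LYP-D3(BJ)/def2-SVP in the gas phase. In the same order of names you then meet a barrier that comes to 23.3 kcal/mol in electronic energy above the separated molecules at B3LYP/6-31G(d)//B3LYP-D3(BJ)/def2-SVP in the gas phase. Beside it stands a barrier that comes to 24.8 kcal/mol in electronic energy above the separated molecules at B3LYP/def2-SVP//B3LYP-D3(BJ)/def2-SVP in the gas phase. The new name brings a barrier that comes to 17.0 kcal/mol in electronic energy above the separated molecules at PBE0-D3(BJ)/def2-TZVP//B3LYP-D3(BJ)/def2-SVP in the gas phase. The last name brings a barrier that comes to 20.8 kcal/mol in electronic energy above the separated molecules at ωB97X-D/6-311+G(d,p)//B3LYP-D3(BJ)/def2-SVP in the gas phase, and with its other basis set a barrier that comes to 22.6 kcal/mol in electronic energy above the separated molecules at ωB97X-D/def2-TZVP//B3LYP-D3(BJ)/def2-SVP in the gas phase.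

Now look at the two ends of the step. The geometry's own level has a reaction energy that comes to 1.7 kcal/mol in electronic energy between the separate, relaxed molecules of the two sides at B3LYP-D3(BJ)/def2-SVP in the gas phase. Next you have a reaction energy that comes to 6.6 kcal/mol in electronic energy between the separate, relaxed molecules of the two sides at B3LYP/6-31G(d)//B3LYP-D3(BJ)/def2-SVP in the gas phase, and then a reaction energy that comes to 8.7 kcal/mol in electronic energy between the separate, relaxed molecules of the two sides at B3LYP/def2-SVP//B3LYP-D3(BJ)/def2-SVP in the gas phase. The new name brings a reaction energy that comes to -2.5 kcal/mol in electronic energy between the separate, relaxed molecules of the two sides at PBE0-D3(BJ)/def2-TZVP//B3LYP-D3(BJ)/def2-SVP in the gas phase. The last name brings a reaction energy that comes to 0.7 kcal/mol in electronic energy between the separate, relaxed molecules of the two sides at ωB97X-D/6-311+G(d,p)//B3LYP-D3(BJ)/def2-SVP in the gas phase, and with its other basis set a reaction energy that comes to 2.1 kcal/mol in electronic energy between the separate, relaxed molecules of the two sides at ωB97X-D/def2-TZVP//B3LYP-D3(BJ)/def2-SVP in the gas phase.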